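In `C[C:1](N)(N[CH:3]=[O:4])[CH:9]=O>>C[C:1]1(N)N[CH:3]1[O:4][CH:9]=O`, the bonds to make are C1-C3 and C9-O4, and the bond to break is C1-C9. The class of this step gathers steps that start from one molecule, drawn from two public data sets and recomputed at one level, in each of which, as here, a carbon-carbon bond forms, a carbon-oxygen bond forms, a carbon-carbon bond breaks and a carbon-oxygen double bond becomes a single bond. In the steps of one class the same bonds change and the same ones share an atom; the members have at most 10 non-hydrogen atoms.

The reactant is an open-chain formamide that is also an aldehyde. Everything hangs on C1, a carbon with four groups on it: a methyl group, an amino group, the aldehyde carbon C9 and the amide nitrogen. That nitrogen links C1 to C3, the formamide carbon, which holds one hydrogen and a double bond to O4. C9 holds one hydrogen and a double bond to its own oxygen. Along the chain from O4 through C3, the amide nitrogen and C1 to C9 there are four bonds. At the saddle point the reacting atoms C1, C3, O4 and C9 form a ring of four atoms. C3-O4 drops to a single bond in the same step. The product is an aziridine: the new C1-C3 bond closes a three-membered ring of C1, C3 and the nitrogen, and that ring carries the methyl and amino groups on C1. C3 bears one hydrogen and O4, and the new C9-O4 bond makes O4 the oxygen of a formate ester.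

Measured from the minimum at the reactant end of the path, the two barriers share one level, B3LYP-D3(BJ)/def2-SVP in the gas phase, which also gave geometries and harmonic frequencies; in this class one molecule passes through the saddle point. No vibration is ever at rest; what all of them keep at absolute zero is the zero-point energy, and its change enters the barrier. This step's barrier is 88.0 kcal/mol in electronic energy and 86.2 kcal/mol with zero-point energy: a correction of -1.8 kcal/mol. The class is counted over 118 steps: their median correction is -2.3 kcal/mol, and four in five of them fall between -3.8 kcal/mol and -1.5 kcal/mol; the step told here lies inside that range. Taking 2.3 kcal/mol off the electronic barrier of each of these steps gave the one with zero-point energy to within 1.5 kcal/mol in at least four cases in five: the margin to keep. Tried on this step: 88.0 kcal/mol with 2.3 kcal/mol taken off comes to 85.7 kcal/mol; the calculation gives 86.2 kcal/mol: 0.5 kcal/mol off, inside the margin.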